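Notes to self on the vinyl shift in the diaminodiene. What the forecaster could see: the two drawn structures, the list of bonds that change, the level and the medium. What it could not see: any length, any energy, any bond order from the calculation.

The structures first. The reactant is `C/C=[C:7](N)/[C:5](=[CH:4]\C)[NH2:2]` and the product is `C/C=[C:7](\N)[CH:4](C)[C-:5]=[NH2+:2]`. C7 carries an amino group and is one end of an alkene. C5 carries the amino nitrogen N2 and is doubly bonded to C4, which bears a methyl group. In the step C7-C4 forms and C5-C7 breaks. C7 stays in the molecule and only changes its neighbour. In the product C4 is a saturated carbon with a methyl group and the migrated group on it. C5 is drawn with a negative formal charge, next to N2 with a positive one.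

Now the forecast, in brief. The forecaster pictured a bridged arrangement with C7 bound to both C5 and C4. The forecaster judged the product to be a costly species next to a conjugated diene with two amino groups. It reasoned that the step should therefore cost a lot of energy. From that the forecaster inferred that the transition state would look like the product. The breaking bond was expected to be stretched a long way, and the forming bond was expected to be fairly short already. The forecaster thought the two amino groups would help somewhat, but it still expected the climb to be steep.

On to the computed saddle point, geometry before energy. Three of the four labelled atoms, C7, C5 and C4, make up the ring there, and N2 stands outside it. The optimised structure has C7-C4 measuring 1.80 Å at the transition state. The forecast of 1.80 Å for C7-C4 came out exactly right, which counts as a hit. For reference, the finished bond is C7-C4 measuring 1.52 Å at the product end of the path. The other bond starts as C5-C7 measuring 1.49 Å at the reactant end of the path, and at the saddle point the structure shows C5-C7 measuring 1.69 Å at the transition state. On this bond, the forecast of 2.20 Å for C5-C7 came out 0.51 Å too long.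

The motion across the top has a single imaginary frequency of 542i cm-1. Within that mode, C7-C4 makes up 63% of the stretching of the two forming and breaking bonds in the imaginary mode, and C5-C7 makes up 37% of the stretching of the two forming and breaking bonds in the imaginary mode.

Next question for my notes: how high is it? Convention for what comes: the level is ωB97M-V/def2-TZVP//B3LYP-D3(BJ)/def2-SVP in the gas phase and the energies are given in electronic energy, unless something else is named; a barrier is counted from the minimum at the reactant end of the path. The two ends of the path are separated by a reaction energy of 31.0 kcal/mol in electronic energy between the minima at the two ends of the path at ωB97M-V/def2-TZVP//B3LYP-D3(BJ)/def2-SVP in the gas phase. The climb itself comes out as a barrier of 72.7 kcal/mol in electronic energy above the minimum at the reactant end of the path at ωB97M-V/def2-TZVP//B3LYP-D3(BJ)/def2-SVP in the gas phase. Verdict at the number: the blind forecast of 58.0 kcal/mol for the barrier in electronic energy above the minimum at the reactant end of the path at ωB97M-V/def2-TZVP//B3LYP-D3(BJ)/def2-SVP in the gas phase came out 14.7 kcal/mol too low.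

Last question: how far along are the bonds at the top? A definition is needed here: the charges are IAO charges and the bond orders are of Wiberg's kind, in the IAO basis, at B3LYP-D3(BJ)/def2-SVP. The calculation finds a C7-C4 bond order of 0.53 at the transition state and a C5-C7 bond order of 0.66. The two bonds that only change order show a C5-N2 bond order of 1.20 and a C5-C4 bond order of 1.32. In terms of progress, C7-C4 stands at 54% of its change in bond order, while C5-C7 stands at 35% of its change in bond order. Averaged, the two forming and breaking bonds have made 45% of their change in bond order on average. As to where that places the saddle point, the blind forecast that the transition state would be late does not hold: the transition state is central.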